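The case begins with two drawn structures, the substrate and the phthalimide oxyl: `Oc1ccc2[nH][c:2]3c(c2c1)[C@@H]1c2ccccc2[C@]1(O)C[CH2:7]3.O=C1c2ccccc2C(=O)[N:3]1[O:8]>>Oc1ccc2[nH][c:2]3c(c2c1)[C@@H]1c2ccccc2[C@]1(O)C[CH:7]3.O=C1c2ccccc2C(=O)[N:3]1[OH:8]`. In the substrate, C7 is a ring carbon that carries H7 and is bonded to C2. C2 belongs to the five-membered ring of the indole and stands next to the ring nitrogen. In the phthalimide oxyl, O8 is bonded to N3, and N3 lies between two carbonyl groups. As drawn, C7-H7 breaks and H7-O8 forms. In the products, O8 carries the former H7 and C7 is the radical centre.

The reaction is a hydrogen atom transfer to the phthalimide N-oxyl radical.

The forecaster was given the drawings, the changing bonds, the method and what was asked, but no number. The forecaster reasoned that the radical at C7 would be delocalised into the indole. It reasoned that the ring nitrogen and the remote hydroxyl group would help further, and that the C7-H7 bond should therefore be weak. The forecaster judged that the oxyl should be electrophilic because the two carbonyl groups would withdraw electron density from the nitrogen. The forecaster expected some charge-transfer character at the saddle point, and this should lower the barrier relative to a simple benzylic abstraction. Binding between the partners might be partly lost at the geometry of a nearly linear transfer, which would raise the barrier. The forecaster concluded with one figure for the barrier. The forecaster reasoned that oxygen-hydrogen bonds would be intrinsically shorter than carbon-hydrogen bonds, so the two partial bonds should come out similar in length. It expected C7-H7 to be the slightly longer of the two.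

For the energies that come next, values are gas-phase electronic energy, measured from the two partners' complex. The origin of both energies and geometries is OrbMol v2 (a neural network potential). The potential mimics ωB97M-V with def2-TZVPD. Every electronic energy carries a correction from a small network taught on like steps at the potential's target DFT level.

The calculation yields a 22.3 kcal/mol barrier. The blind forecast of 10.0 kcal/mol for the barrier came out 12.3 kcal/mol too low. The step as drawn has a reaction energy that comes to 4.1 kcal/mol from the first minimum to the last, with the products still together as one complex. A single conformer and arrangement of the partners was followed, and a lower one may exist.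

The geometries come next. The ring bond at C7 appears as C2-C7 measuring 1.49 Å in the path's first minimum, C2-C7 measuring 1.43 Å in the transition structure and C2-C7 measuring 1.37 Å at the end of the path. On the oxyl side, the structures show an N3-O8 separation of 1.25 Å at the reactant end of the path, N3-O8 measuring 1.32 Å in the transition state and N3-O8 measuring 1.36 Å at the product end of the path.

The bond that breaks is the next to consider. The reactants have C7-H7 at 1.10 Å at the start of the path, and the saddle point has C7-H7 measuring 1.29 Å at the saddle point. The guess of 1.28 Å for C7-H7 proved 0.01 Å too short.

For the bond that forms, the products show H7-O8 measuring 0.98 Å in the path's last minimum, and the saddle point shows H7-O8 measuring 1.29 Å at the saddle. The guess of 1.25 Å for H7-O8 came out 0.04 Å too short. The electronic energies include no zero-point energy, and a hydrogen moves in this step.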